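Which bonds are made and broken in `CC(=O)O[c:6]1nc[cH:2][n:7][n:3]1.c1cncc([C:9]#[CH:5])c1>>CC(=O)O[c:6]1nc[cH:2][c:9](-c2cccnc2)[cH:5]1.[N:7]#[N:3]`, and what margin does this step give for a further step of its class?

The bonds to be made are C6-C5 and C2-C9, and the bonds to be broken are C6-N3 and N7-C2. The step drawn here, read from left to right, is a Diels-Alder reaction of a triazine or pyridazine with an alkyne in which dinitrogen leaves in the same kinetic step. From the saddle point the path followed at this level leads down to the aromatic ring and dinitrogen and passes the bicyclic adduct's geometry without stopping at a minimum.

The ring reactant, `CC(=O)O[c:6]1nc[cH:2][n:7][n:3]1`, is a six-membered ring of three carbon and three nitrogen atoms, two of the nitrogens being directly bonded to each other. Those two are N3 and N7. The third ring nitrogen carries no label and is bonded to C6, which also holds N3 and an acetoxy group attached through its single-bonded oxygen. C2 carries a hydrogen and is bonded to N7 and to an unlabelled ring carbon, which links it to the unlabelled nitrogen.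

The other reactant, `[CH:5]#[C:9]c1cccnc1`, is a pyridine with an ethynyl group. C5 is the terminal alkyne carbon and carries a hydrogen. C9 is the inner alkyne carbon and is bonded to a pyridine carbon that is separated from the pyridine nitrogen by one ring carbon.

The product side consists of `CC(=O)O[c:6]1[cH:5][c:9](-c2cccnc2)[cH:2]cn1` and `[N:7]#[N:3]`. The first of these has a new six-membered ring with one nitrogen, the unlabelled atom of the triazine ring. In this ring, C5 stands between C6 and C9, and C9 stands between C5 and C2. The alkyne bond C5-C9 is drawn there as a ring bond. N3 and N7 leave the ring as dinitrogen, drawn with a triple bond.

The geometries come from B3LYP-D3(BJ)/def2-SVP and stay the same at both levels; a reaction energy is the difference between the separate, relaxed molecules of the two sides; all energies are electronic energies in the gas phase. This step's reaction energy reads -99.4 kcal/mol at B3LYP-D3(BJ)/def2-SVP and -101.4 kcal/mol at ωB97M-V/def2-TZVP; the shift is -2.0 kcal/mol. Within the class, over 156 counted steps, shifts run from -3.2 kcal/mol to -1.1 kcal/mol in eight cases of ten, with a median of -2.1 kcal/mol; this step is among those counted and lies inside that span. For a further step in this class, the reaction energy at ωB97M-V/def2-TZVP is estimated as the one at B3LYP-D3(BJ)/def2-SVP less 2.1 kcal/mol, with a margin of 1.1 kcal/mol, that span's farthest reach from its median; such a margin covers the move from one level to the other and says nothing of the error left at the second. This step by the rule: -99.4 kcal/mol less 2.1 kcal/mol comes to -101.5 kcal/mol, where ωB97M-V/def2-TZVP gives -101.4 kcal/mol, 0.1 kcal/mol away, inside the margin.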